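`C[Si:4](C)(C)[O:1]/[CH:6]=[CH:8]\[C:2](C1CC1)=[O:3]`

The silicon atom Si4 carries three methyl groups and is bonded to the oxygen O1. O1 is attached to C6, and C6 is doubly bonded to C8. C8 is joined to the carbonyl carbon C2, which bears a cyclopropyl ring and the carbonyl oxygen O3. The step under discussion is drawn as `C[Si:4](C)(C)[O:1]/[CH:6]=[CH:8]\[C:2](C1CC1)=[O:3]>>C[Si:4](C)(C)[O:3]/[C:2](C1CC1)=[CH:8]\[CH:6]=[O:1]`. The step drawn here, read from left to right, is a 1,5-shift of a silyl group between the two oxygens of a silyl enol ether of a 1,3-dicarbonyl compound. In the drawn product, O3-Si4 forms and O1-Si4 breaks. C2-C8 rises to a double bond and C6-O1 rises to a double bond, while O3-C2 drops to a single bond and C8-C6 drops to a single bond.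

The structures alone leave three questions open. How high is the saddle point between the two ends? Does that height stay one number when the kind of energy changes? And how do the two ends of the path compare?

For the discussion that follows, the level is ωB97M-V/def2-TZVP//B3LYP-D3(BJ)/def2-SVP in the gas phase and the energies are given in electronic energy, unless something else is named; a barrier is counted from the reactant at its lowest located minimum. On this footing, the calculation finds a barrier of 10.3 kcal/mol at ωB97M-V/def2-TZVP//B3LYP-D3(BJ)/def2-SVP in the gas phase, in electronic energy, above the reactant at its lowest located minimum. This bare electronic value is the starting point for each of the other kinds of energy.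

Zero-point energy is the energy of vibration that a molecule retains even in its lowest vibrational state. Once this term is included, the step has a barrier of 10.4 kcal/mol at ωB97M-V/def2-TZVP//B3LYP-D3(BJ)/def2-SVP in the gas phase, in electronic energy with zero-point energy, above the reactant at its lowest located minimum. As a shift, at B3LYP-D3(BJ)/def2-SVP in the gas phase, electronic energy with zero-point energy in place of electronic energy moves the barrier, counted from the reactant at its lowest located minimum, by 0.1 kcal/mol, which counts as about the same.

Enthalpy is the next kind to consider, and here the step shows a barrier of 9.5 kcal/mol at ωB97M-V/def2-TZVP//B3LYP-D3(BJ)/def2-SVP in the gas phase, in enthalpy, above the reactant at its lowest located minimum. Expressed as a shift, at B3LYP-D3(BJ)/def2-SVP in the gas phase, enthalpy in place of electronic energy moves the barrier, counted from the reactant at its lowest located minimum, by 0.8 kcal/mol, which counts as about the same.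

What happens on passing to free energy? The harmonic treatment yields a barrier of 12.9 kcal/mol at ωB97M-V/def2-TZVP//B3LYP-D3(BJ)/def2-SVP in the gas phase, in free energy (harmonic, 1 atm), above the reactant at its lowest located minimum. The corresponding shift is this: at B3LYP-D3(BJ)/def2-SVP in the gas phase, free energy (harmonic, 1 atm) in place of electronic energy raises the barrier, counted from the reactant at its lowest located minimum, by 2.6 kcal/mol.

The treatment of low modes is a further choice within free energy. With low modes after Grimme, the saddle point stands at a barrier of 12.0 kcal/mol at ωB97M-V/def2-TZVP//B3LYP-D3(BJ)/def2-SVP in the gas phase, in free energy (low modes after Grimme, 1 atm), above the reactant at its lowest located minimum. In terms of the shift, at B3LYP-D3(BJ)/def2-SVP in the gas phase, free energy (low modes after Grimme, 1 atm) in place of electronic energy raises the barrier, counted from the reactant at its lowest located minimum, by 1.7 kcal/mol.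

The standard state remains to be examined. For the harmonic treatment, the molar standard state gives a barrier of 12.9 kcal/mol at ωB97M-V/def2-TZVP//B3LYP-D3(BJ)/def2-SVP in the gas phase, in free energy (harmonic, 1 M), above the reactant at its lowest located minimum. With low modes after Grimme, the same standard state gives a barrier of 12.0 kcal/mol at ωB97M-V/def2-TZVP//B3LYP-D3(BJ)/def2-SVP in the gas phase, in free energy (low modes after Grimme, 1 M), above the reactant at its lowest located minimum.

That leaves the destination of the step, the isomer with the silyl group on O3. The step carries a reaction energy of 0.7 kcal/mol at B3LYP-D3(BJ)/def2-SVP in the gas phase, in electronic energy, between the minima at the two ends of the path. It also carries a reaction energy of 1.1 kcal/mol at ωB97M-V/def2-TZVP//B3LYP-D3(BJ)/def2-SVP in the gas phase, in electronic energy, between the minima at the two ends of the path.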